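`C[C@H:1]1[C:9](=[O:7])[CH2:6][CH:3]=[C:4]1C(F)(F)F>>C/[CH:1]=[C:4](\C(F)(F)F)[CH:3]=[CH2:6].[C-:9]#[O+:7]`

`C[C@H:1]1[C:9](=[O:7])[CH2:6][CH:3]=[C:4]1c1ccc(Cl)cc1>>C/[CH:1]=[C:4](\c1ccc(Cl)cc1)[CH:3]=[CH2:6].[C-:9]#[O+:7]`

One class holds both reactions shown: taken from left to right as drawn, either one is a cheletropic loss of carbon monoxide from a cyclic ketone to a diene.

One group separates the two structures: the trifluoromethyl member carries a trifluoromethyl group on C4, and the 4-chlorophenyl member carries a 4-chlorophenyl group there. On the left-hand side of each reaction stands one molecule, a cyclic ketone with a five-membered ring. Its ring runs C1, C9, C6, C3, C4 and back to C1, with C9 as the carbonyl carbon, double-bonded to O7, and a double bond between C3 and C4. On the right-hand side stand two molecules: an open-chain diene and carbon monoxide. In both reactions C1-C9 breaks and C6-C9 breaks, and the ring is gone. C9 and O7 stand alone on the right as carbon monoxide, and C9-O7 is a triple bond there. C1-C4 rises to a double bond, C3-C6 rises to a double bond, and C4-C3 drops to a single bond. The varied group sits on C4 on each side, so it stands on an atom whose bonds change. On the left, C4 is a ring carbon of the double bond to C3, and C1 stands between C4 and C9. On the right, C4 is an inner carbon of the diene, double-bonded to C1 and single-bonded to C3.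

The structures of reactants and products were optimised once, in the gas phase, and both media use them; both reaction energies are defined alike: the difference between the separate, relaxed molecules of the two sides, with the left-hand side subtracted; a difference of 1.0 kcal/mol or less is too close to call; above that, the lower reaction energy is the more negative or less positive one; the reaction energies compared are electronic ones, from the single level B3LYP-D3(BJ)/def2-SVP.

The trifluoromethyl member's reaction energy in the gas phase amounts to 32.3 kcal/mol, the 4-chlorophenyl member's to 30.5 kcal/mol; the two differ by 1.8 kcal/mol, with the 4-chlorophenyl member the lower.

The trifluoromethyl member has a reaction energy of 34.2 kcal/mol in a conductor-like polarizable continuum model of acetonitrile, the 4-chlorophenyl member one of 33.1 kcal/mol, so that the 4-chlorophenyl member lies 1.1 kcal/mol lower.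

Subtracting the trifluoromethyl member's reaction energy from the 4-chlorophenyl member's gives the energy of a formal exchange: the 4-chlorophenyl member's reaction forwards, the trifluoromethyl member's backwards.

Between the gas phase and the conductor-like model of acetonitrile the shifts in reaction energy are +1.9 kcal/mol for the trifluoromethyl member, +2.6 kcal/mol for the 4-chlorophenyl member; the difference reads -1.8 kcal/mol in the gas phase and -1.1 kcal/mol in the conductor-like model of acetonitrile and so changes by 0.7 kcal/mol.

From 264 reactions of this class 320 pairs were formed and counted: a reaction energy shifts by 2.3 kcal/mol in the median, a difference by 0.4 kcal/mol (sizes only); eight in ten differences change by 0.9 kcal/mol at most; 192 pairs can be ranked in the gas phase, and in the conductor-like model of acetonitrile the ranking is unchanged in 175, reversed in none and lost, as too close, in 17; this pair was itself counted.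

On a further pair from this class, no correction is applied: the difference in the gas phase is taken over in the conductor-like model of acetonitrile, and eight times out of ten that misses by 0.9 kcal/mol or less; the ranking is kept in 175 of 192 ranked pairs; for a single reaction energy the median shift is 2.3 kcal/mol, two times the difference's 0.4 kcal/mol or more; what is measured is the change of medium, not the error of the continuum model.

In this pair the difference changes by 0.7 kcal/mol, within the rule's 0.9 kcal/mol; in the gas phase as in the conductor-like model of acetonitrile, the lower reaction energy belongs to the 4-chlorophenyl member.

How often such an estimate holds was counted on some computed cases of the class; for further cases it may hold less often.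

On the same geometries the more reliable ωB97M-V/def2-TZVP gives gas-phase reaction energies of +27.6 kcal/mol for the trifluoromethyl member and +25.1 kcal/mol for the 4-chlorophenyl member.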